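`C=C[N:3]=[N+:2]=[N-:6].FC(F)(F)C[C:7]#[CH:4]>>C=C[n:3]1[n:2][n:6][cH:4][c:7]1CC(F)(F)F`

`C=C[N:3]=[N+:2]=[N-:6].CC(C)OC[C:7]#[CH:4]>>C=C[n:3]1[n:2][n:6][cH:4][c:7]1COC(C)C`

The two reactions drawn here belong to one class: read from left to right, each is a 1,3-dipolar cycloaddition of an azide to an alkyne.

The trifluoromethyl member and the isopropoxy member share one azide, vinyl azide, in which a two-carbon vinyl group is bonded to N3 of the nitrogen chain N3, N2, N6. Each member's alkyne has its triple bond between C4 and C7: C4 is the terminal carbon and carries a hydrogen, and C7 is the internal carbon and carries a methylene group. In both reactions the new bond N3-C7 forms and the new bond N6-C4 forms, so the three nitrogens and the two alkyne carbons close a five-membered ring. No bond breaks in the drawing; N2-N6 and C7-C4 remain as bonds of that ring. The one group that changes stands on the methylene carbon: a trifluoromethyl group in the trifluoromethyl member, and an isopropoxy group, bonded through its oxygen, in the isopropoxy member. This group sits on no reacting atom; it is one carbon away from C7, which takes up a new bond. The products are triazoles, with the vinyl group on N3, the methylene carbon and its group on the adjacent ring atom C7, and the hydrogen on C4.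

Gaps of 1.0 kcal/mol or less are left uncalled; both members' barriers are counted from the separated molecules; no structure is optimised anew in the solvent model: the geometries are the gas-phase ones; electronic energy and the level B3LYP-D3(BJ)/def2-SVP hold for every barrier here. In the gas phase, the trifluoromethyl member has a barrier of 13.9 kcal/mol and the isopropoxy member one of 10.4 kcal/mol; the gap is 3.5 kcal/mol, and the lower barrier is the isopropoxy member's. The trifluoromethyl member comes to a barrier of 14.8 kcal/mol in a conductor-like polarizable continuum model of toluene, the isopropoxy member to one of 12.0 kcal/mol, a gap of 2.8 kcal/mol with the isopropoxy member as the lower. Set against the gas phase, the conductor-like model of toluene moves the trifluoromethyl member's barrier by +0.9 kcal/mol and the isopropoxy member's by +1.6 kcal/mol; the isopropoxy member's barrier less the trifluoromethyl member's makes a gap of -3.5 kcal/mol before the change and of -2.8 kcal/mol after, a move of 0.7 kcal/mol. For the 420 pairs counted in this class, which 327 reactions make up, the sizes of the moves have these medians: 1.2 kcal/mol for a barrier, 0.2 kcal/mol for a gap; for eight of ten gaps the move is 0.5 kcal/mol or less; the order that is called in the gas phase, in 226 pairs, stands in the conductor-like model of toluene in 201, is turned round in none and is too close to call in 25; the count holds this pair too. Turning to a further pair of the class, what the gap is in the gas phase serves as the estimate in the conductor-like model of toluene, and 0.5 kcal/mol is what eight of ten keep within; against a gap's 0.2 kcal/mol, a barrier's own median move is 1.2 kcal/mol: twice as much or more; the 0.5 kcal/mol comes from the spread of the gaps' moves and holds nothing of the error of the continuum model. With 0.7 kcal/mol, the move of this pair's gap lies beyond the 0.5 kcal/mol that eight of ten keep; and the order stands: the lower barrier is the isopropoxy member's in the gas phase and in the conductor-like model of toluene.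

How often such an estimate holds was counted on some computed cases of the class; for further cases it may hold less often.

On the same geometries the more reliable ωB97M-V/def2-TZVP gives gas-phase barriers of 20.2 kcal/mol for the trifluoromethyl member and 18.0 kcal/mol for the isopropoxy member.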